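`CCCc1cc(C)[n:7][c:3]([N:9]=[N+:5]=[N-:8])c1`

The azide group stands on C3, the ring carbon next to the ring nitrogen N7. The other carbon beside N7 bears a methyl group, and a propyl group stands across the ring from N7. The chain of N9, N5 and N8 is joined to the ring through N9, and N8 is its free end. As drawn, N5 carries a formal positive charge and N8 a formal negative one. The step is `CCCc1cc(C)[n:7][c:3]([N:9]=[N+:5]=[N-:8])c1>>CCCc1cc(C)[n:7]2[c:3](c1)[n:9][n:5][n:8]2`. The step drawn here, read from left to right, is an azide-tetrazole ring closure. The new bond N7-N8 forms, and a five-membered ring of N7, C3, N9, N5 and N8 closes. The product is drawn without formal charges.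

The forecaster reasoned that the azide would have to swing round until N8 came near N7. It thought that the main cost would lie in bending the chain toward the angle of the small ring. The forecaster argued that the two alkyl groups would release electrons mildly and that N7 should then attack more readily. It reasoned that the methyl group beside N7 would cost a little in the closed form and cancel part of this benefit. The forecaster judged that the closure should be thermally accessible at moderate temperature. The forecaster expected a mildly downhill step, with the fused form ahead of the open azide by a small margin.

For what follows, energies are given in electronic energy at ωB97M-V/def2-TZVP//B3LYP-D3(BJ)/def2-SVP in the gas phase and a barrier is counted from the reactant at its lowest located minimum, unless something else is named. The calculation places the saddle point at a barrier of 19.5 kcal/mol above the reactant at its lowest located minimum, in electronic energy at ωB97M-V/def2-TZVP//B3LYP-D3(BJ)/def2-SVP in the gas phase. The blind forecast of 23.0 kcal/mol for the barrier in electronic energy above the reactant at its lowest located minimum at ωB97M-V/def2-TZVP//B3LYP-D3(BJ)/def2-SVP in the gas phase lies 3.5 kcal/mol over the calculated value.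

A second starting point is the minimum at the reactant end of the path. Counted from it, the step has a barrier of 19.4 kcal/mol above the minimum at the reactant end of the path, in electronic energy at ωB97M-V/def2-TZVP//B3LYP-D3(BJ)/def2-SVP in the gas phase.

The same geometries can also be taken to other levels. With the saddle point and the minima on both sides kept as optimised at B3LYP-D3(BJ)/def2-SVP, the barrier in electronic energy above the reactant at its lowest located minimum in the gas phase comes to 19.6 kcal/mol at B3LYP-D3(BJ)/def2-SVP, 16.9 kcal/mol at B3LYP-D3(BJ)/6-31G(d), 19.6 kcal/mol at B3LYP-D3(BJ)/def2-TZVP, 21.1 kcal/mol at ωB97X-D/def2-TZVP and 19.5 kcal/mol at ωB97M-V/def2-TZVP. Each of these can be set against the level of the geometries themselves. Within one functional, with B3LYP-D3(BJ)/def2-SVP as the reference, B3LYP-D3(BJ)/6-31G(d)//B3LYP-D3(BJ)/def2-SVP gives a barrier, counted from the reactant at its lowest located minimum, that is 2.7 kcal/mol lower, in electronic energy in the gas phase. From B3LYP-D3(BJ)/def2-SVP to B3LYP-D3(BJ)/def2-TZVP//B3LYP-D3(BJ)/def2-SVP the barrier, counted from the reactant at its lowest located minimum, moves by 0.0 kcal/mol: the two values count as about the same; both barriers are in electronic energy in the gas phase. Moving to another functional, with B3LYP-D3(BJ)/def2-SVP as the reference, ωB97X-D/def2-TZVP//B3LYP-D3(BJ)/def2-SVP gives a barrier, counted from the reactant at its lowest located minimum, that is 1.5 kcal/mol higher, in electronic energy in the gas phase.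

What remains is where the step leads. The path ends on a reaction energy that comes to -5.8 kcal/mol between the minima at the two ends of the path, in electronic energy at ωB97M-V/def2-TZVP//B3LYP-D3(BJ)/def2-SVP in the gas phase. The same path shows a reaction energy that comes to -0.6 kcal/mol between the minima at the two ends of the path, in electronic energy at B3LYP-D3(BJ)/def2-SVP in the gas phase. The step also has a reaction energy that comes to -6.3 kcal/mol between the reactant and the product, each at its lowest located minimum, in electronic energy at ωB97M-V/def2-TZVP//B3LYP-D3(BJ)/def2-SVP in the gas phase. The blind forecast of -4.0 kcal/mol for the reaction energy in electronic energy between the reactant and the product, each at its lowest located minimum at ωB97M-V/def2-TZVP//B3LYP-D3(BJ)/def2-SVP in the gas phase lies 2.3 kcal/mol over the calculated value.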